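The methoxymethyl member is `CC(C)[C:5](C)=[C:2]=O.COC[CH:3]=[O:4]>>COC[C@@H:3]1[C@:5](C)(C(C)C)[C:2](=O)[O:4]1`, and the isopropyl member is `CC(C)[C:5](C)=[C:2]=O.CC(C)[CH:3]=[O:4]>>CC(C)[C@:5]1(C)[C:2](=O)[O:4][C@@H:3]1C(C)C`. The two reactions drawn here belong to one class: read from left to right, each is a [2+2] cycloaddition of a ketene with a carbonyl compound to a beta-lactone.

The single change between the two structures is the group on C3: a methoxymethyl group in the methoxymethyl member, an isopropyl group in the isopropyl member. C3 is the aldehyde carbon and O4 the aldehyde oxygen. The aldehyde of the methoxymethyl member is methoxyacetaldehyde, and that of the isopropyl member is isobutyraldehyde. The ketene is the same molecule in both members: C2 is its central carbon, which carries the ketene oxygen, and C5 is its outer carbon, which bears a methyl group and an isopropyl group. Two bonds form, C5-C3 and C2-O4. C5-C2 drops to a single bond, and C3-O4 drops to a single bond. The changed group therefore sits directly on an atom that takes a new bond. In the methoxymethyl member, its ether oxygen lies two bonds away from C3. Each product is a beta-lactone, a four-membered ring with one ring oxygen. The ring runs from C2 through O4 and C3 to C5. C2 carries the former ketene oxygen as a carbonyl group, C5 holds the methyl and isopropyl groups, and C3 holds a hydrogen and the changed group.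

The zero of both barriers is the separated molecules; gaps of 1.0 kcal/mol or less are left uncalled; the kind of energy and the medium stay the same throughout: electronic energy, in the gas phase; the geometries come from B3LYP-D3(BJ)/def2-SVP for both levels. At B3LYP-D3(BJ)/def2-SVP the barrier is 22.2 kcal/mol for the methoxymethyl member and 22.9 kcal/mol for the isopropyl member; at 0.7 kcal/mol apart the two are too close to call. The barriers at ωB97M-V/def2-TZVP are 25.9 kcal/mol for the methoxymethyl member and 27.2 kcal/mol for the isopropyl member: the two lie 1.3 kcal/mol apart, and the methoxymethyl member has the lower barrier. The methoxymethyl member's barrier moves by +3.7 kcal/mol from B3LYP-D3(BJ)/def2-SVP to ωB97M-V/def2-TZVP, the isopropyl member's by +4.3 kcal/mol: the gap (the isopropyl member's barrier less the methoxymethyl member's) goes from +0.7 kcal/mol to +1.3 kcal/mol and so moves by 0.6 kcal/mol. Across 461 counted pairs of 357 reactions in this class, the same change of level moves a barrier by 4.7 kcal/mol in the median and a pair's gap by 0.7 kcal/mol, sizes without sign; eight of ten gaps move by 1.5 kcal/mol or less; 338 of the pairs have a gap that is called at B3LYP-D3(BJ)/def2-SVP: at ωB97M-V/def2-TZVP the order is kept in 306 of these, turned round in 4 and too close to call in 28; this pair is one of those counted. When a further pair of the class is taken up, carry the gap over from B3LYP-D3(BJ)/def2-SVP to ωB97M-V/def2-TZVP unchanged and allow 1.5 kcal/mol, which covers eight cases of ten; a single barrier is another matter: its median move, 4.7 kcal/mol, is at least twice the gap's, 0.7 kcal/mol; how true either level is lies outside these numbers. This pair's gap moves by 0.6 kcal/mol, within the allowance of 1.5 kcal/mol; too close to call at B3LYP-D3(BJ)/def2-SVP, the pair's order is called at ωB97M-V/def2-TZVP: the methoxymethyl member has the lower barrier.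

How often such an estimate holds was counted on some computed cases of the class; for further cases it may hold less often.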